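The bonds to make in `Brc1ccc(-[c:6]2[n:3][n:10][cH:2][n:5][n:7]2)cc1.CO[C:8]#[CH:1]>>CO[C:8]1=[CH:1][C@:6]2(c3ccc(Br)cc3)[N:3]=[N:10][C@H:2]1[N:5]=[N:7]2` are C6-C1 and C2-C8, and no bond is drawn as breaking. As drawn, from left to right, this step is a Diels-Alder reaction of an azine with an alkyne. The azine `Brc1ccc(-[c:6]2[n:3][n:10][cH:2][n:5][n:7]2)cc1` is a six-membered ring of two carbons and four nitrogens, read round as C6, N3, N10, C2, N5, N7. Its nitrogens stand in two adjacent pairs, N3 with N10 and N5 with N7, and its carbons, C6 and C2, lie opposite each other across the ring. C6 carries a para-bromophenyl group; C2 carries a hydrogen. The alkyne `[CH:1]#[C:8]OC` is short: C8 carries a methoxy group through its oxygen, C1 carries a hydrogen, and C1-C8 is the triple bond. Note the pairing in the labels: the alkyne's hydrogen-bearing carbon C1 joins the aryl-bearing C6, and the methoxy-bearing C8 joins the hydrogen-bearing C2. The azine ring bonds C6-N3, C6-N7, N10-C2 and N5-C2 drop to single bonds, while N3-N10 and N7-N5 rise to double bonds, and C1-C8 is drawn as a double bond in the product. What is new there is a bicyclic skeleton with C6 and C2 as bridgeheads, spanned by the C1-C8, N3-N10 and N7-N5 links. C6 now bears the aryl group, C1, N3 and N7; C2 now bears its hydrogen, C8, N10 and N5. Geometries from B3LYP-D3(BJ)/def2-SVP; on them electronic energies in the gas phase, barriers from the separated molecules. The barrier of this step: 14.1 kcal/mol at B3LYP-D3(BJ)/def2-SVP; 17.5 kcal/mol at ωB97M-V/def2-TZVP; the move, +3.4 kcal/mol. In its class the 182 steps computed alike have a median move of +4.5 kcal/mol; between +3.6 kcal/mol and +5.9 kcal/mol fall eight of ten moves: this step lies under the lower end of that span. For a next step computed alike, put the ωB97M-V/def2-TZVP barrier at the B3LYP-D3(BJ)/def2-SVP barrier plus the class's median, allowance 1.4 kcal/mol: no fewer than eight of ten counted steps lay within the allowance. If nothing is added, this step's barrier at B3LYP-D3(BJ)/def2-SVP is 3.4 kcal/mol off the one at ωB97M-V/def2-TZVP; the sum with the median is 18.6 kcal/mol, 1.1 kcal/mol the distance left: within the allowance; the allowance is the greater distance from the median to an end of the span, so a step past the end nearer the median may still lie within it. This step is itself among the 182 steps counted.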